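`C=[C:6]1[O:4][C:2](=O)[C@@:3]1(C)C(F)(F)F`

Let us draw the four-membered ring on the board and see what sits on each corner. C3 carries a methyl group and a trifluoromethyl group. C2 is the carbonyl carbon, bonded to C3 and to the ring oxygen O4. C6 bears the exocyclic methylene and joins O4 to C3, so the ring runs C3, C2, O4, C6 and back to C3. We write the whole step out: `C=[C:6]1[O:4][C:2](=O)[C@@:3]1(C)C(F)(F)F>>C=[C:6]=[C:3](C)C(F)(F)F.O=[C:2]=[O:4]`. As drawn, from left to right, this step is a loss of carbon dioxide from a 4-alkylidene beta-lactone to an allene.

Reading across the arrow, we see two bonds break, C3-C2 and O4-C6. C3-C6 rises to a double bond in the allene, and C2-O4 rises to a double bond in the carbon dioxide.

From these structures one would expect a single stage with no intermediate on the way. The forecaster reasoned that O4-C6 should be robust because its oxygen is conjugated with the exocyclic double bond and with the carbonyl. It reasoned that O4-C6 should give way only once C6 can become part of the allene. The forecaster thought that the trifluoromethyl group on C3 could help carry developing negative or radical character as C3-C2 stretches. The forecaster concluded that C3-C2 should lengthen first and that O4-C6 should follow. The forecaster expected the reaction to release energy overall, and it judged that the transition state should lie central on the path. The forecaster guessed a height for the barrier as well.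

Now we take the calculation and walk the path from the reactant end. What follows is electronic energy at B3LYP-D3(BJ)/def2-SVP in the gas phase wherever nothing else is named, with each barrier counted from the minimum at the reactant end of the path. The charges are IAO charges and the bond orders are of Wiberg's kind, in the IAO basis.

We put a finger on the two ring bonds C3-C2 and O4-C6. At 2% of the stretch of the path in which the bonds change the electronic energy at B3LYP-D3(BJ)/def2-SVP in the gas phase is 7.8 kcal/mol above the minimum at the reactant end of the path, with C3-C2 at 1.56 Å (bond order 0.87), O4-C6 at 1.55 Å (0.89). We slide the finger along the path and stay with C3-C2 and O4-C6. At 49% of that stretch the energy is 46.0 kcal/mol, with C3-C2 at 1.79 Å (bond order 0.60), O4-C6 at 2.00 Å (0.40). At 49% of that stretch the path is not yet at its end: the energy there lies 51.4 kcal/mol above the minimum at the product end of the path. The step has a -5.4 kcal/mol reaction energy in electronic energy between the minima at the two ends of the path at B3LYP-D3(BJ)/def2-SVP in the gas phase.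

Where does the transition state lie? The transition state lies at 59% of the stretch of the path in which the bonds change. As to its place, the blind forecast that the transition state would be central does not hold: judged by how far the bond changes have come at the transition state, 62% on average (under 40% early, over 60% late), the transition state is late; the per cent of the stretch says where it lies on the way, which is another measure.

How high is it? The calculation gives a barrier of 51.7 kcal/mol in electronic energy above the minimum at the reactant end of the path at ωB97M-V/def2-TZVP//B3LYP-D3(BJ)/def2-SVP in the gas phase, and beside it a barrier of 48.4 kcal/mol in electronic energy above the minimum at the reactant end of the path at B3LYP-D3(BJ)/def2-SVP in the gas phase. The blind forecast of 36.0 kcal/mol for the barrier in electronic energy above the minimum at the reactant end of the path at B3LYP-D3(BJ)/def2-SVP in the gas phase was 12.4 kcal/mol too low.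

How do C3-C2 and O4-C6 stand against each other at the transition state? O4-C6 is further along than C3-C2 at the transition state. On the line we have drawn, O4-C6 is half changed at 44% of the stretch of the path in which the bonds change, and C3-C2 is half changed at 59% of that stretch. On the sequence, the blind forecast that C3-C2 would change before O4-C6 along the path has the numbers leaning against it: they put O4-C6 ahead, though not by enough on every measure for a firm call. The forecast that the path would run in one stage holds: along the path the bonds change in one stage.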